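Start at the reactant end of the path and accept only what the drawing shows: `COC(=O)[c:8]1oc(=O)[cH:7][cH:5][cH:1]1.C[C:2]#[CH:9]>>COC(=O)[C@:8]12OC(=O)[C@H:7]([CH:5]=[CH:1]1)[CH:9]=[C:2]2C`. The step drawn here, read from left to right, is a Diels-Alder reaction of a 2-pyrone with an alkyne.

Check the atoms one by one. The six-membered ring of the pyrone holds C8, the ring oxygen, the ring carbonyl carbon, C7, C5 and C1. C8 carries the ester group and is bonded to the ring oxygen and to C1. C7 is bonded to the ring carbonyl carbon and to C5. In the alkyne, C2 carries the methyl group and C9 carries a hydrogen, and the two are joined by a triple bond.

Which bonds must form? Two: C7-C9 and C8-C2. The drawn product then has C8 and C7 linked by three bridges of two atoms each: the ring oxygen with the ring carbonyl carbon, C1 with C5, and C2 with C9. In that drawing C5 and C1 share a double bond, C9 and C2 share a double bond, and C7-C5 and C1-C8 are single bonds.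

A drawing carries neither energies nor distances, and those claims need evidence from the calculation. What follows is electronic energy at B3LYP-D3(BJ)/def2-SVP in the gas phase wherever nothing else is named, with each barrier counted from the complex of the two partners. Likewise, by bond order is meant the Wiberg bond order in the IAO basis, by charge the IAO charge.

Take the pairs C7 with C9 and C8 with C2: how far apart do they stand, and at what energy? At 4% of the stretch of the path in which the bonds change the electronic energy at B3LYP-D3(BJ)/def2-SVP in the gas phase is 13.1 kcal/mol above the complex of the two partners, with C7-C9 at 2.53 Å (bond order 0.07), C8-C2 at 2.70 Å (0.05).

Where does the transition state lie? The transition state comes at 41% of the stretch of the path in which the bonds change.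

How far have the bond changes come at that saddle point? Judged by how far the bond changes have come at the transition state, 34% on average (under 40% early, over 60% late), the transition state is early; the per cent of the stretch says where it lies on the way, which is another measure.

And what does it cost to reach it? The calculation gives a 24.5 kcal/mol barrier in electronic energy above the complex of the two partners at B3LYP-D3(BJ)/def2-SVP in the gas phase. Right beside it stands a 27.5 kcal/mol barrier in electronic energy above the complex of the two partners at ωB97M-V/def2-TZVP//B3LYP-D3(BJ)/def2-SVP in the gas phase.

Is there any intermediate to account for between the two ends? The path has a single stage.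

What, then, do C7-C9 and C8-C2 look like where the stretch closes? At 100% of the stretch of the path in which the bonds change the electronic energy at B3LYP-D3(BJ)/def2-SVP in the gas phase is 20.5 kcal/mol below the complex of the two partners, with C7-C9 at 1.58 Å (bond order 0.95), C8-C2 at 1.68 Å (0.88).

At 100% of that stretch the path is not yet at its end: the energy there lies 7.0 kcal/mol above the minimum at the product end of the path. The calculation finds a reaction energy in electronic energy between the minima at the two ends of the path at B3LYP-D3(BJ)/def2-SVP in the gas phase that comes to -27.5 kcal/mol.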